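Two small molecules stand at the start, `[CH:1]#[N+:5][NH-:2]` and `C[C:4]#[C:9]c1cccnc1`. In the first, C1 carries one hydrogen and a triple bond to N5, which bears the formal plus charge. N2 sits on the other side of N5, with one hydrogen and the formal minus charge. In the second, C4 and C9 share a triple bond. C4 carries a methyl group and C9 carries a pyridine ring.

In how many ways can these two join? C1 and N2 each need a carbon of the triple bond, and there are two ways to pair them. Path 1 is `[CH:1]#[N+:5][NH-:2].C[C:4]#[C:9]c1cccnc1>>C[c:4]1[cH:1][n:5][nH:2][c:9]1-c1cccnc1`: C1-C4 forms and N2-C9 forms, which leads to `Cc1cn[nH]c1-c1cccnc1`. Path 2 is `[CH:1]#[N+:5][NH-:2].C[C:4]#[C:9]c1cccnc1>>C[c:4]1[nH:2][n:5][cH:1][c:9]1-c1cccnc1`: C1-C9 forms and N2-C4 forms, which leads to `C[c:4]1[nH:2][n:5][cH:1][c:9]1-c1cccnc1`. Each product holds a new ring of five atoms with N5 in it. In the product of path 1 the pyridine ring sits on the carbon joined to N2, and in the product of path 2 the methyl group sits there.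

Which pairing should have the lower barrier? The forecaster reasoned that C1 would behave as the nucleophilic end of the dipole. It reasoned that the pyridine ring would take up negative charge building at C9, and it thought that a methyl-bearing carbon would stabilise such charge poorly. The forecaster expected that the more advanced bond would be built best at C4, the carbon with the small group. The forecaster expected that path 1 would have the lower barrier.

What follows is electronic energy at ωB97M-V/def2-TZVP on geometries from B3LYP-D3(BJ)/def2-SVP in the gas phase, with each barrier counted from the separated molecules, wherever nothing else is named. The blind forecast that path 1 would have the lower barrier does not hold: the barrier in electronic energy above the separated molecules at ωB97M-V/def2-TZVP//B3LYP-D3(BJ)/def2-SVP in the gas phase on path 1, 10.9 kcal/mol, and that on path 2, 11.0 kcal/mol, are about the same.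

How wide is the gap between the two barriers? The barrier in electronic energy above the separated molecules at ωB97M-V/def2-TZVP//B3LYP-D3(BJ)/def2-SVP in the gas phase of path 2 and that of path 1 lie 0.1 kcal/mol apart, which counts as about the same. Path 1 and path 2 lie too close to name a winner.

How far have the new bonds come at each transition state? On both paths the reacting atoms form a ring of five atoms there. The bond orders are of Wiberg's kind, in the IAO basis, at B3LYP-D3(BJ)/def2-SVP. C1-C4 has covered 18% of the way to its product bond order at the transition state of path 1, and N2-C9 has covered 14% of the way to its product bond order. For this pair, C1-C4 and N2-C9 are about equally far along at the transition state of path 1. Turning to the other pairing, C1-C9 has covered 17% of the way to its product bond order at the transition state of path 2, and N2-C4 has covered 16% of the way to its product bond order. For that pair, C1-C9 and N2-C4 are about equally far along at the transition state of path 2.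

What do the two saddle points look like when set side by side? The mean share of their change in bond order that the two forming bonds have made at the transition state of path 1, 16%, and that at the transition state of path 2, 17%, are about the same. Placed along the reaction coordinate, the transition state is early in both paths.

How evenly do the two new bonds of each path share the change? The synchronicity at the transition state of path 2, 0.94, is larger than that at the transition state of path 1, 0.88.

Where do the two paths end? The reaction energy in electronic energy between the separate, relaxed molecules of the two sides at ωB97M-V/def2-TZVP//B3LYP-D3(BJ)/def2-SVP in the gas phase on path 2, -109.1 kcal/mol, is lower than that on path 1, -107.5 kcal/mol.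

One question remains: what do the barriers look like at the level used for the geometries? The barrier in electronic energy above the separated molecules at B3LYP-D3(BJ)/def2-SVP in the gas phase on path 1, 7.6 kcal/mol, and that on path 2, 8.3 kcal/mol, are about the same.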